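The reaction is `C=[C:5]1[N:7](C)[C:1](=O)O[CH2:3]1>>O=[C:1]1O[CH2:3]1.C=[C:5]=[N:7]C`. A five-membered ring falls apart into a three-membered ring and an open-chain product with two cumulated double bonds. How high is the barrier, and how long are C3-C1, C3-C5 and N7-C1 at the transition state? What follows is electronic energy at B3LYP-D3/TZVP in the gas phase wherever nothing else is named, with each barrier counted from the reactant as the data set optimised it on its own. The energies are the RGD1 data set's own, at B3LYP-D3/TZVP; the set assigned the saddle point to this reaction with a trained classifier and reports no path followed from it at a DFT level; bond orders and charges are ours, at B3LYP-D3(BJ)/def2-SVP on the data set's geometries.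

Which bonds change? In the reactant the ring runs from C1 by way of an oxygen atom to C3, then to C5, then to N7 and back to C1. C5 carries a methylene group outside the ring, N7 carries a methyl group, and C1 carries the carbonyl oxygen. In the products C3 and C1 share a three-membered ring with the ring oxygen, so C3-C1 forms. C3-C5 breaks and N7-C1 breaks. N7-C5 rises to a double bond. The four reacting atoms C1, C3, C5 and N7 form a ring of four atoms at the transition state.

What would one guess from the structures alone? The forecaster reasoned that the lone pair on nitrogen is shared with the carbonyl group in the reactant and that this sharing would be destroyed with the loss of the bond to the carbonyl carbon. The forecaster judged both products to be high in energy, and it reasoned that the barrier should therefore be very large. The forecaster pictured the shift of the ring methylene carbon as geometrically awkward, and it expected that carbon to be well detached from its old partner at the saddle point. The forecaster thought that the bond from nitrogen to the carbonyl carbon would be the weakest link, and it expected that bond to be stretched but with some overlap left.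

How high does the saddle point stand? The calculation gives a barrier of 114.3 kcal/mol in electronic energy at B3LYP-D3/TZVP in the gas phase (above the reactant as the data set optimised it on its own). On this height, the blind forecast of 70.0 kcal/mol for the barrier in electronic energy at B3LYP-D3/TZVP in the gas phase (above the reactant as the data set optimised it on its own) came out 44.3 kcal/mol too low.

Where do the products stand? For the two sides the calculation gives a reaction energy of 71.7 kcal/mol in electronic energy at B3LYP-D3/TZVP in the gas phase (between the molecules of the two sides, each as the data set optimised it on its own). For the back reaction it gives a 42.6 kcal/mol reverse barrier in electronic energy at B3LYP-D3/TZVP in the gas phase (above the separate products, each as the data set optimised it on its own).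

How long are the three bonds at the saddle point? The calculated geometry has lengths of 1.75 Å for C3-C1 and 2.44 Å for C3-C5 and 1.51 Å for N7-C1 at the transition state. On the carbon-carbon bond that breaks, the forecast of 2.15 Å for C3-C5 came out 0.29 Å too short. On the bond at nitrogen, the forecast of 2.00 Å for N7-C1 came out 0.49 Å too long.

How far has each bond come? Here by bond order is meant the Wiberg bond order in the IAO basis, by charge the IAO charge, at B3LYP-D3(BJ)/def2-SVP on the data set's geometries. On the shares of change: C3-C5 has made 80% of its change in bond order at the transition state, C3-C1 has made 53% of its change in bond order, and N7-C1 has made 28% of its change in bond order. The two breaking bonds differ, because the bond order of C3-C5 at the transition state, 0.20, is smaller than that of N7-C1, 0.79. The bond that gains double-bond character in the drawing appears as N7-C5 with a bond order of 1.65 at the transition state.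

Where does the charge sit on the four reacting atoms? The calculation puts -0.24 e on C3 and 0.53 e on C1, the two atoms of the new bond. The other two atoms carry 0.21 e on C5 and -0.06 e on N7.

Answer: a barrier of 114.3 kcal/mol in electronic energy at B3LYP-D3/TZVP in the gas phase (above the reactant as the data set optimised it on its own); C3-C1 at 1.75 Å and C3-C5 at 2.44 Å and N7-C1 at 1.51 Å at the transition state.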